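In `[BH3-:9][NH3+:5].CC(C)CC[CH:8]=[O:3]>>[BH2:9][NH2:5].CC(C)CC[CH2:8][OH:3]`, the bonds to be made are H5-O3 and H9-C8, and the bonds to be broken are H5-N5 and B9-H9. As drawn, from left to right, this step is a transfer of two hydrogens from an amine borane to a carbonyl group. The amine borane on the left is ammonia borane, a molecule of two heavy atoms, B9 and N5, joined by a single bond as drawn. B9 carries three hydrogens and a formal negative charge; N5 carries three hydrogens and a formal positive charge. One hydrogen on each atom takes part: H5 is the one on N5, and H9 is the one on B9. The remaining two hydrogens on each of these atoms stay in place. The carbonyl partner is an open-chain aldehyde. Its C8 carries one hydrogen, a double bond to O3, and the chain, which runs through two methylene groups to a carbon bearing two methyl groups. O3 carries no hydrogen and has C8 as its sole neighbour. No bond of the chain stands among those that change. In this one step H5 passes from N5 to O3, H9 passes from B9 to C8, and C8-O3 drops to a single bond. The new compounds are a primary alcohol, in which O3 now bears the former H5 and C8 now bears the former H9 beside its original hydrogen, and neutral aminoborane, in which B9 and N5 each bear two hydrogens and neither atom has a formal charge. Counted from the complex of the two partners: electronic energies, gas phase, geometries from B3LYP-D3(BJ)/def2-SVP throughout. A complex of the two molecules lies 12.5 kcal/mol below them at B3LYP-D3(BJ)/def2-SVP, and the saddle point 0.4 kcal/mol below them: counted from the separated molecules the barrier would be negative, so the barriers here count from the complex. Keep basis-set superposition in mind: with a double-zeta basis, partners that sit close use each other's basis functions, so the complex and the saddle point both come out a few kcal/mol too low relative to the separated molecules. 12.1 kcal/mol at B3LYP-D3(BJ)/def2-SVP, 15.1 kcal/mol at ωB97M-V/def2-TZVP: this step's barrier moves by +3.0 kcal/mol between the two. The 155 steps of its class computed alike show +3.4 kcal/mol in the median for that change, eight of ten between +2.4 kcal/mol and +4.3 kcal/mol: this step lies inside that span. In eight of ten or more of these steps the class's median, added to the barrier at B3LYP-D3(BJ)/def2-SVP, gave the barrier at ωB97M-V/def2-TZVP to within 1.0 kcal/mol: on a next step of the class computed alike allow for that much. This step's own sum, 15.5 kcal/mol, misses its barrier at ωB97M-V/def2-TZVP by 0.4 kcal/mol: within the allowance; taken as it is, the barrier at B3LYP-D3(BJ)/def2-SVP misses that at ωB97M-V/def2-TZVP by 3.0 kcal/mol; this step is itself among the 155 steps counted.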